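`CC(=O)/[CH:9]=[N+:7](/C)[O-:8].COC(=O)[CH:3]=[CH2:6]`

Two new single bonds have to be made: C9-C6 forms, and O8-C3 forms. No bond of either drawn partner is lost altogether. The first partner, `CC(=O)/[CH:9]=[N+:7](/C)[O-:8]`, carries the three reacting atoms in a row: the carbon C9, which also bears an acetyl group; the nitrogen N7, drawn with a positive formal charge and a methyl group; and the oxygen O8, drawn with a negative formal charge. The second partner, `COC(=O)[CH:3]=[CH2:6]`, offers the two alkene carbons: C3 bears the methyl ester group, and C6 is the methylene end. In the product `COC(=O)[C@@H:3]1[O:8][N:7](C)[C@@H:9](C(C)=O)[CH2:6]1` these atoms make up a saturated ring of five members, in which C6 is linked to C9 and C3 is linked to O8. The drawn structures show what this costs the multiple bonds. C9-N7 drops to a single bond. C6-C3 drops to a single bond. In the product both formal charges are gone, N7 keeps its methyl group, and the ester group and the acetyl group stand on C3 and C9.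

At the transition state the reacting atoms form a ring of five atoms, and the arrangement is endo. Several questions are open. Where on the path does the transition state lie? How high is the barrier? Does the path run through one stage or through several? At which point does each of the new bonds reach the middle of its change?

Two conventions come ahead of any number. For the energies, energies are given in electronic energy at B3LYP-D3(BJ)/def2-SVP in the gas phase, unless something else is named, and a barrier is counted from the complex of the two partners. For the electronic quantities, the bond orders are of Wiberg's kind, in the IAO basis and the charges are IAO charges.

The path is now followed from the reactant end, with attention to the two gaps that have to close, the one between C9 and C6 and the one between O8 and C3. In the calculation, 25% into the stretch of the path in which the bonds change, the electronic energy at B3LYP-D3(BJ)/def2-SVP in the gas phase stands at 9.6 kcal/mol above the complex of the two partners; C9-C6 is 2.42 Å long (bond order 0.14), O8-C3 is 2.41 Å long (0.11).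

The next thing to look for is the top of the profile and its place on the path. According to the computed path, the transition state lies at 52% of the stretch of the path in which the bonds change. Measured on the bonds themselves, judged by how far the bond changes have come, the transition state is central. The saddle point corresponds to a barrier of 15.7 kcal/mol in electronic energy above the complex of the two partners at B3LYP-D3(BJ)/def2-SVP in the gas phase. A single-point energy on the same geometry yields a barrier of 17.6 kcal/mol in electronic energy above the complex of the two partners at ωB97M-V/def2-TZVP//B3LYP-D3(BJ)/def2-SVP in the gas phase.

As for the number of stages, the path runs in one stage. What remains is the progress of each new bond, taken one at a time. For the carbon-carbon bond, C9-C6 reaches half of its change at 52% of the stretch of the path in which the bonds change. For the carbon-oxygen bond, O8-C3 reaches half of its change at 65% of that stretch.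

Beyond the saddle point the object to watch is the closing ring, again through the same two distances and their bond orders, together with the energy relative to the starting complex. Close to the product end, 97% into the stretch of the path in which the bonds change, the electronic energy at B3LYP-D3(BJ)/def2-SVP in the gas phase stands at 6.5 kcal/mol below the complex of the two partners; C9-C6 is 1.58 Å long (bond order 0.93), O8-C3 is 1.59 Å long (0.83).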